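Which bonds are made and broken in the step `CC(C)C[C@H:2](C)[C:4](=O)[CH:5]=[N+:9]=[N-:3]>>CC(C)C[C@H:2](C)[CH:5]=[C:4]=O.[N:9]#[N:3]`, and between which labelled atoms?

The step drawn here, read from left to right, is a Wolff rearrangement.

C2-C5 is the new bond, while C2-C4 and C5-N9 are lost. The reactant, `CC(C)C[C@H:2](C)[C:4](=O)[CH:5]=[N+:9]=[N-:3]`, is a single molecule, a diazo ketone, in which the carbonyl carbon C4 is bonded to the stereocentre C2 on one side and to the diazo carbon C5 on the other. C2 carries a hydrogen, a methyl group and an isobutyl group. C5 carries a hydrogen and is joined to N9 by a double bond as drawn. N9 is the central atom of the diazo unit and bears the formal positive charge, and the terminal atom N3 bears the formal negative charge. The product side has two separate molecules. The first is the ketene `CC(C)C[C@H:2](C)[CH:5]=[C:4]=O`, in which C2 is bonded to C5. C4-C5 rises to a double bond, and C4 is the central carbon of the ketene unit. The second is dinitrogen, `[N:9]#[N:3]`, which holds N9 and N3. N9-N3 is drawn double in the reactant and triple in dinitrogen. Neither product carries a formal charge.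

The class is one in which one molecule becomes two; each reaction energy is the difference between the separate, relaxed molecules of the two sides: what the product side has, less what the reactant side has; energies, geometries and harmonic frequencies alike come from B3LYP-D3(BJ)/def2-SVP, gas phase; each species counts as an ideal gas at 1 atm, 298.15 K. The correction of this step is -13.1 kcal/mol: its reaction energy is -21.9 kcal/mol in electronic energy and -35.0 kcal/mol in free energy. -11.0 kcal/mol is the entropy term by itself: splitting one molecule into two trades vibration for translation and rotation; the rest of the correction, -2.1 kcal/mol, is zero-point energy and thermal enthalpy. Over 8,144 computed steps of every class in which one molecule becomes two (up to 24 non-hydrogen atoms), the correction has a median of -15.1 kcal/mol, and four in five lie between -17.1 kcal/mol and -13.3 kcal/mol; a step of an unknown class can go by this: take 15.1 kcal/mol off its electronic reaction energy, give or take 2.0 kcal/mol. The margin is too narrow for some kinds of splitting, though, which take off about 18 kcal/mol. In this one class 110 steps are counted: median correction -12.7 kcal/mol, four fifths of them between -13.3 kcal/mol and -12.1 kcal/mol; the step told here stands inside that range. On a further step of the class the estimate of the reaction energy in free energy is its electronic reaction energy less 12.7 kcal/mol, give or take 0.6 kcal/mol (how far that range reaches from its median); the margins told here describe the correction's spread, not the reaction energy's accuracy. This step by the coarser rule: -37.0 kcal/mol, against -35.0 kcal/mol from the calculation, a gap of 2.0 kcal/mol, inside that rule's margin of 2.0 kcal/mol. By the class's rule the estimate is -21.9 kcal/mol less 12.7 kcal/mol, or -34.6 kcal/mol: a gap of 0.4 kcal/mol to the computed -35.0 kcal/mol, inside that rule's margin of 0.6 kcal/mol; the nearer estimate is the class's. B3LYP-D3(BJ)/def2-SVP puts this step's electronic reaction energy too high: on the same geometries ωB97M-V/def2-TZVP gives -34.3 kcal/mol.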